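`N#CC[C:6]#[N+:2][S-:8].C[C:5](C)=[CH:3]c1ncco1`

Two molecules meet in each reaction. The chain `N#CC[C:6]#[N+:2][S-:8]` has a cyanomethyl group on C6, and C6 is triple-bonded to N2, which is bonded to S8 at the end of the chain. N2 carries a formal positive charge and S8 a formal negative one. The alkene has two methyl groups on C5, while C3 bears one hydrogen and one further group. That group is an oxazol-2-yl ring in `C[C:5](C)=[CH:3]c1ncco1` and a formyl group in `C[C:5](C)=[CH:3]C=O`.

Where does the change sit? The two reactions differ in the group on C3 and in nothing else, and C3 is an atom that gains a bond. S8-C3 forms in the same step as C6-C5, C5-C3 drops to a single bond, and C6-N2 drops to a double bond. The varied group is attached directly to a reacting atom.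

What should this change do to the barrier? The forecaster reasoned that the dipole would react best with an alkene carrying a lowered empty orbital. It thought the main control would be how strongly the group on C3 withdrew electrons through conjugation. The formyl group was expected to pull strongly, with its s-cis arrangement keeping that conjugation in place at the transition state. The oxazol-2-yl ring was expected to pull more weakly, since its oxygen should donate about as much as its ring nitrogen withdraws. The ring was also expected to lose some conjugation by twisting. The forecaster judged that the electronic difference would be substantial and that the reaction would not be extremely sensitive to it. The forecaster expected the formyl member to have the lower barrier, and it guessed a definite size for the gap.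

What follows is electronic energy at ωB97M-V/def2-TZVP on geometries from B3LYP-D3(BJ)/def2-SVP in the gas phase wherever nothing else is named, with each barrier counted from the separated molecules. The blind forecast that the formyl member would have the lower barrier holds: the barrier in electronic energy above the separated molecules at ωB97M-V/def2-TZVP//B3LYP-D3(BJ)/def2-SVP in the gas phase for the formyl member, 7.7 kcal/mol, is lower than that for the oxazol-2-yl member, 9.1 kcal/mol. On the size of the gap, the blind forecast of 2.5 kcal/mol for the gap by which the formyl member would lie below the other, both barriers taken in electronic energy above the separated molecules at ωB97M-V/def2-TZVP//B3LYP-D3(BJ)/def2-SVP in the gas phase, came out 1.1 kcal/mol too large, which counts as a hit.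

How do the two barriers stand side by side? In the calculation, the barrier in electronic energy above the separated molecules at ωB97M-V/def2-TZVP//B3LYP-D3(BJ)/def2-SVP in the gas phase of the oxazol-2-yl member lies 1.4 kcal/mol above that of the formyl member. On the same geometries, the barrier in electronic energy above the separated molecules at B3LYP-D3(BJ)/def2-SVP in the gas phase for the formyl member, 2.6 kcal/mol, and that for the oxazol-2-yl member, 3.4 kcal/mol, are about the same.

What do the two transition states look like? Bond orders are Wiberg bond orders in the IAO basis and charges are IAO charges, at B3LYP-D3(BJ)/def2-SVP. The saddle point of the oxazol-2-yl member shows lengths of 2.22 Å for C6-C5 and 2.88 Å for S8-C3 at the transition state of the oxazol-2-yl member, and that of the formyl member shows lengths of 2.23 Å for C6-C5 and 2.80 Å for S8-C3 at the transition state of the formyl member. The changed group stands on C3, and the bond to ask about is the one that ends there. S8-C3 at the transition state of the formyl member, 2.80 Å, is shorter than that bond at the transition state of the oxazol-2-yl member, 2.88 Å. At the other end of the alkene, the two members are about the same in the C6-C5 distance, the charge on C6 and the charge on C5, all at the transition state.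

How far along is each saddle point? The transition state is early in both members.

Where does the step end? The reaction energy in electronic energy between the separate, relaxed molecules of the two sides at ωB97M-V/def2-TZVP//B3LYP-D3(BJ)/def2-SVP in the gas phase for the formyl member, -54.2 kcal/mol, and that for the oxazol-2-yl member, -54.2 kcal/mol, are about the same.

What charges sit on the two atoms of the bond that reaches the changed carbon? The charge on C3 at the transition state of the formyl member, -0.20 e, is more negative than that at the transition state of the oxazol-2-yl member, -0.17 e. At the sulfur end, the charge on S8 at the transition state of the formyl member, 0.09 e, is more positive than that at the transition state of the oxazol-2-yl member, 0.03 e.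

Does the charge on S8 go along with the barrier in this pair?

In this pair the lower barrier in electronic energy above the separated molecules at ωB97M-V/def2-TZVP//B3LYP-D3(BJ)/def2-SVP in the gas phase goes with the more positive charge on S8 at the transition state.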